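Two reactions to hold side by side: the methyl member, `[CH2:3]=[N+:5]=[N-:4].C/[CH:7]=[CH:2]/C>>C[C@H:7]1[CH2:3][N:5]=[N:4][C@@H:2]1C`, and the methylsulfonyl member, `[CH2:3]=[N+:5]=[N-:4].CS(=O)(=O)/[CH:2]=[CH:7]/C>>CS(=O)(=O)[C@@H:2]1[N:4]=[N:5][CH2:3][C@H:7]1C`. The pair shown is made of two reactions of a single class: from left to right as drawn, a 1,3-dipolar cycloaddition of a diazo compound to an alkene each time.

Same in both: the diazo compound `[CH2:3]=[N+:5]=[N-:4]` stands on the left-hand side, a chain of C3, N5 and N4 with formal charges on the two nitrogens. Its partner there is an alkene with a double bond between C7 and C2: `C/[CH:7]=[CH:2]/C` in the methyl member, `CS(=O)(=O)/[CH:2]=[CH:7]/C` in the methylsulfonyl member. On the right-hand side each member has one molecule, a ring of five atoms, C3, N5, N4, C2 and C7: `C[C@H:7]1[CH2:3][N:5]=[N:4][C@@H:2]1C` for the methyl member, `CS(=O)(=O)[C@@H:2]1[N:4]=[N:5][CH2:3][C@H:7]1C` for the methylsulfonyl member. Two bonds are new on the right, C3-C7 and N4-C2, and they close the ring. C3-N5 drops to a single bond, C7-C2 drops to a single bond as well, and the formal charges on N5 and N4 are gone.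

Now the one changed group. It sits on C2, an atom whose bonds change, on both sides: a methyl group in the methyl member, a methylsulfonyl group, attached through its sulfur, in the methylsulfonyl member. On the left C2 is an alkene carbon; on the right it is the ring carbon bonded to N4, with the group still attached.

Reactants and products keep their gas-phase structures, and the solvent model is applied to these in a single-point calculation; the four reaction energies are electronic energies, computed at B3LYP-D3(BJ)/def2-SVP; for both members the reaction energy is taken between the separate, relaxed molecules of the two sides, right-hand side less left-hand side; two reaction energies within 1.0 kcal/mol of each other are too close to call; otherwise the more negative one is named as the lower.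

In the gas phase the reaction energy of the methyl member is -33.0 kcal/mol and that of the methylsulfonyl member -36.0 kcal/mol; the difference comes to 3.0 kcal/mol, and the lower value belongs to the methylsulfonyl member.

The reaction energies in a conductor-like polarizable continuum model of toluene are -34.2 kcal/mol (the methyl member) and -35.6 kcal/mol (the methylsulfonyl member); the difference comes to 1.4 kcal/mol, and the lower value belongs to the methylsulfonyl member.

The difference, the methylsulfonyl member's reaction energy less the methyl member's, is itself a reaction energy: that of a formal exchange, the methylsulfonyl member's reaction run forwards and the methyl member's run backwards.

On going from the gas phase to the conductor-like model of toluene the reaction energy of the methyl member shifts by -1.2 kcal/mol, the one of the methylsulfonyl member by +0.4 kcal/mol; that takes the difference from -3.0 kcal/mol to -1.4 kcal/mol: a change of 1.6 kcal/mol.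

For 132 pairs from 150 reactions of the class, signs aside, the median is 0.9 kcal/mol for a reaction energy's shift and 0.3 kcal/mol for a difference's change, and 0.7 kcal/mol bounds the change in eight pairs out of ten; of 92 pairs with a lower member in the gas phase, that member is still the lower in the conductor-like model of toluene in 88, the other one in none, and the call is too close in 4; that count includes this pair.

For a pair of the class that was not counted, no correction is applied: the difference in the gas phase is taken over in the conductor-like model of toluene, and eight times out of ten that misses by 0.7 kcal/mol or less; of the 92 ranked pairs the ranking survives in 88; the 0.3 kcal/mol of a difference compares with 0.9 kcal/mol for a reaction energy on its own: at least double; whether the continuum model is right in itself, these counts do not say.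

Carried over unchanged, this pair's difference would be off by 1.6 kcal/mol, outside the 0.7 kcal/mol allowed; the ranking is the same both times: the methylsulfonyl member lies lower in the gas phase and in the conductor-like model of toluene.

How often such an estimate holds was counted on some computed cases of the class; for further cases it may hold less often.

With the geometries unchanged, a better level, ωB97M-V/def2-TZVP, gives gas-phase reaction energies of -38.8 kcal/mol for the methyl member and -39.1 kcal/mol for the methylsulfonyl member. By those values the two reaction energies are too close to rank. In toluene, by the same solvent shifts as above, they become -40.0 kcal/mol for the methyl member and -38.7 kcal/mol for the methylsulfonyl member, so there the methyl member has the lower reaction energy, the reverse of the order found above.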